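Notes to self on the ethene plus imino-oxetanone step. Whole reaction with labels: `O=C1C[O:9]/[C:6]1=[N:5]\[H].[CH2:1]=[CH2:2]>>O=C(C[O:9][CH2:2][CH3:1])[C:6]#[N:5]`.

What the drawings show. The ring partner `O=C1C[O:9]/[C:6]1=[N:5]\[H]` is a four-membered ring made of O9, C6, a carbonyl carbon and a methylene group. C6 carries an exocyclic imine, with N5 bearing H5. On one side C6 is bonded to the ring oxygen O9, on the other to the ketone carbon. The other partner is plain ethene, `[CH2:1]=[CH2:2]`, two methylene ends C1 and C2 with nothing else attached. The product `O=C(C[O:9][CH2:2][CH3:1])[C:6]#[N:5]` is an open chain: an ethyl ether on O9, then the methylene, then the ketone, then a cyano group built from C6 and N5.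

Bookkeeping of the bonds. C1-H5 forms and C2-O9 forms; these tie ethene to the other partner at both of its carbons. N5-H5 breaks, and O9-C6 breaks, which opens the four-membered ring. As drawn, C6-N5 goes from the imine double bond to the triple bond of the nitrile, and C2-C1 drops to a single bond. Tracing H5, C1, C2, O9, C6, N5 and back to H5 gives the loop of reacting atoms, and at the transition state these form a ring of six atoms.

Questions to keep in mind while walking along the path. Where do the atoms stand at the start of the stretch in which the bonds change, and what is the energy there? Where on that stretch does the transition state lie, and how high is it? Does the ring opening at O9-C6 go along with the hydrogen transfer onto C1, or do they come one after the other?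

Conventions, so I do not trip over them later: unless something else is named, an energy here is an electronic energy at B3LYP-D3(BJ)/def2-SVP in the gas phase, and a barrier is counted from the complex of the two partners; bond orders are Wiberg bond orders in the IAO basis and charges are IAO charges.

Start at the reactant end, looking at the two contacts from ethene to H5 and O9 and at the two old bonds on N5 and C6. In the calculation, at 3% of the stretch of the path in which the bonds change the electronic energy at B3LYP-D3(BJ)/def2-SVP in the gas phase is 22.0 kcal/mol above the complex of the two partners, with C1-H5 at 1.99 Å (bond order 0.04), C2-O9 at 2.22 Å (0.07), N5-H5 at 1.02 Å (0.85), O9-C6 at 1.52 Å (0.88).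

Next thing to look at is the top of the profile, with the same four bonds: where H5 stands between N5 and C1, and where O9 stands between C6 and C2. Here at 37% of that stretch the energy is 53.1 kcal/mol, with C1-H5 at 1.35 Å (bond order 0.44), C2-O9 at 2.05 Å (0.35), N5-H5 at 1.34 Å (0.39), O9-C6 at 1.79 Å (0.47).

As for where the saddle point is, the transition state lies at 37% of the stretch of the path in which the bonds change. The computed height of the step is a 53.1 kcal/mol barrier in electronic energy above the complex of the two partners at B3LYP-D3(BJ)/def2-SVP in the gas phase. A single-point energy on the same geometry gives a 59.2 kcal/mol barrier in electronic energy above the complex of the two partners at ωB97M-V/def2-TZVP//B3LYP-D3(BJ)/def2-SVP in the gas phase.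

What remains is the question of the ring opening and the hydrogen transfer: along the path O9-C6 and C1-H5 change together.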